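Start with what the drawing settles: `CC(C)/[CH:1]=[S+:6]/[O-:7].CC/[CH:4]=[CH:5]\C>>CC[C@H:4]1[O:7][S:6][C@H:1](C(C)C)[C@H:5]1C`. Here C1 carries an isopropyl group and is doubly bonded to S6, which bears O7. On the alkene, C4 carries an ethyl group and C5 a methyl group. The bonds C1-C5 and O7-C4 must form, and the product is a five-membered ring of C1, C5, C4, O7 and S6.

The step drawn here, read from left to right, is a 1,3-dipolar cycloaddition of a sulfine (a thiocarbonyl oxide) to an alkene.

What can be asked of these structures before any calculation? The forecaster expected the isopropyl, methyl and ethyl groups at the forming bonds to raise the barrier somewhat. The forecaster reasoned that the alkyl groups would make the alkene mildly electron-rich, and that this would suit the electrophilic carbon end of the sulfine. It reasoned that a fairly reactive sulfine should pull the intrinsic barrier down. The forecaster reasoned that two pi bonds would be traded for two sigma bonds. It thought the carbon-oxygen bond and the weak sulfur-oxygen single bond in the ring should keep the energy release in check. It expected a clearly exothermic result that would stay short of cycloadditions forming two strong carbon-carbon bonds.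

Which terms must be fixed before a number means anything? The level is ωB97M-V/def2-TZVP//B3LYP-D3(BJ)/def2-SVP in the gas phase and the energies are given in electronic energy, unless something else is named; a barrier is counted from the separated molecules.

The calculation finds an 18.7 kcal/mol barrier in electronic energy above the separated molecules at ωB97M-V/def2-TZVP//B3LYP-D3(BJ)/def2-SVP in the gas phase. On the height of that saddle point, the blind forecast of 16.0 kcal/mol for the barrier in electronic energy above the separated molecules at ωB97M-V/def2-TZVP//B3LYP-D3(BJ)/def2-SVP in the gas phase was 2.7 kcal/mol too low.

Is bare electronic energy enough? Zero-point motion is the first thing to test, and with it the step shows a 20.1 kcal/mol barrier in electronic energy with zero-point energy above the separated molecules at ωB97M-V/def2-TZVP//B3LYP-D3(BJ)/def2-SVP in the gas phase. Enthalpy comes next, with a 19.4 kcal/mol barrier in enthalpy above the separated molecules at ωB97M-V/def2-TZVP//B3LYP-D3(BJ)/def2-SVP in the gas phase. The next kind of energy is free energy, which brings a 33.7 kcal/mol barrier in free energy (harmonic, 1 atm) above the separated molecules at ωB97M-V/def2-TZVP//B3LYP-D3(BJ)/def2-SVP in the gas phase. How much hangs on the standard state? The other choice gives a 31.8 kcal/mol barrier in free energy (harmonic, 1 M) above the separated molecules at ωB97M-V/def2-TZVP//B3LYP-D3(BJ)/def2-SVP in the gas phase.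

Can soft vibrations be trusted in the harmonic form? The treatment after Grimme gives each vibration an entropy between that of a harmonic oscillator and that of a free rotor, closer to the rotor the softer the vibration, while zero-point energy and enthalpy stay harmonic. That treatment yields a 34.1 kcal/mol barrier in free energy (low modes after Grimme, 1 atm) above the separated molecules at ωB97M-V/def2-TZVP//B3LYP-D3(BJ)/def2-SVP in the gas phase. With the other standard state it yields a 32.2 kcal/mol barrier in free energy (low modes after Grimme, 1 M) above the separated molecules at ωB97M-V/def2-TZVP//B3LYP-D3(BJ)/def2-SVP in the gas phase.

From where should the count start? The reactant end of the path is a complex of the two partners. That zero brings a 22.5 kcal/mol barrier in electronic energy above the complex of the two partners at ωB97M-V/def2-TZVP//B3LYP-D3(BJ)/def2-SVP in the gas phase. The same zero brings a 25.1 kcal/mol barrier in free energy (low modes after Grimme, 1 M) above the complex of the two partners at ωB97M-V/def2-TZVP//B3LYP-D3(BJ)/def2-SVP in the gas phase. How far apart do the two zeros lie? Counted from the complex of the two partners the barrier in electronic energy at B3LYP-D3(BJ)/def2-SVP in the gas phase is 6.5 kcal/mol higher than counted from the separated molecules. Keep basis-set superposition in mind: with a double-zeta basis, partners that sit close use each other's basis functions, so the complex and the saddle point both come out a few kcal/mol too low relative to the separated molecules.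

Where does the step lead? The path has a reaction energy of -39.4 kcal/mol in electronic energy between the minima at the two ends of the path at B3LYP-D3(BJ)/def2-SVP in the gas phase. It also has a reaction energy of -34.1 kcal/mol in electronic energy between the minima at the two ends of the path at ωB97M-V/def2-TZVP//B3LYP-D3(BJ)/def2-SVP in the gas phase. The two sides have a reaction energy of -37.3 kcal/mol in electronic energy between the separate, relaxed molecules of the two sides at ωB97M-V/def2-TZVP//B3LYP-D3(BJ)/def2-SVP in the gas phase. The blind forecast of -30.0 kcal/mol for the reaction energy in electronic energy between the separate, relaxed molecules of the two sides at ωB97M-V/def2-TZVP//B3LYP-D3(BJ)/def2-SVP in the gas phase was 7.3 kcal/mol too high.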